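`COC(=O)[C:5]1=[CH:9][C@H:10]2[O:1][C:6](=O)[C@@H:8]1[C:11](C)=[C:7]2OC`

C8-C6 and C10-O1 are the two bonds to look at in `COC(=O)[C:5]1=[CH:9][C@H:10]2[O:1][C:6](=O)[C@@H:8]1[C:11](C)=[C:7]2OC>>COC(=O)[c:5]1[cH:9][cH:10][c:7](OC)[c:11](C)[cH:8]1.O=[C:6]=[O:1]`. As drawn, from left to right, this step is a retro-Diels-Alder loss of carbon dioxide from the bicyclic adduct of a 2-pyrone and an alkyne. What has to be made, and what has to be broken? Both of those bonds break, and the drawing marks no new bond between atoms that were apart. Now look at the reactant, `COC(=O)[C:5]1=[CH:9][C@H:10]2[O:1][C:6](=O)[C@@H:8]1[C:11](C)=[C:7]2OC`. What is it built from? Two bridgehead carbons, C8 and C10, each carrying one hydrogen, are linked by three bridges of two atoms each. One bridge is C5 and C9, joined by a double bond, with a methyl ester group on C5 and a hydrogen on C9. The second is C11 and C7, also joined by a double bond, with a methyl group on C11 and a methoxy group on C7. The third is the lactone bridge: C6 carries a carbonyl oxygen and is tied to C8, and O1 is tied to C10. What leaves? C6 and O1 go off as one molecule, `O=[C:6]=[O:1]`. There O1-C6 rises to a double bond. You are left with `COC(=O)[c:5]1[cH:9][cH:10][c:7](OC)[c:11](C)[cH:8]1`, and you can see what is new in it: the six carbons now form a benzene ring, and C8 and C10 each bear a hydrogen and two ring neighbours. Geometries from B3LYP-D3(BJ)/def2-SVP; on them electronic energies in the gas phase, barriers from the reactant at its lowest located minimum. 15.2 kcal/mol at B3LYP-D3(BJ)/def2-SVP, 20.5 kcal/mol at ωB97M-V/def2-TZVP: this step's barrier moves by +5.3 kcal/mol between the two. Eight of ten of the 357 steps of its class computed alike show a move between +4.3 kcal/mol and +5.3 kcal/mol, with a median of +4.8 kcal/mol: this step lies at the upper edge of that span. Take the barrier at B3LYP-D3(BJ)/def2-SVP of a next step computed alike and add the median of its class; the barrier at ωB97M-V/def2-TZVP should lie within 0.5 kcal/mol of that: in the class itself that held for eight of ten or more of the steps. This step's own barriers, 15.2 kcal/mol at B3LYP-D3(BJ)/def2-SVP and 20.5 kcal/mol at ωB97M-V/def2-TZVP, differ by 5.3 kcal/mol; adding the median gives 20.0 kcal/mol and leaves 0.5 kcal/mol: within the allowance. This step is itself among the 357 steps counted.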